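The forecaster saw the drawn structures, the list of bonds that change, and the kind of calculation asked for. It saw no length, no bond order and no energy. The reactant is `N/[C:6]([C:1](=O)O)=[CH:3]/[O:4]O`. In it the alkene carbon C6 carries an amino group and the carboxyl carbon C1, and the neighbouring alkene carbon C3 carries the hydroperoxy oxygen O4. The products are `O=[C:1](O)[O:4]O` and `N[C:6]#[CH:3]`. Set side by side, the drawings show what must change. C1-O4 forms. C1-C6 breaks. C3-O4 breaks. The carbon pair C6 and C3 is drawn with a double bond in the reactant and with a triple bond in the second product. The reacting atoms C1, C6, C3 and O4 make a ring of four atoms at the transition state.

The forecaster reasoned that two strong bonds to alkene carbons would have to be cleaved. It reasoned that one new carbon-oxygen bond and one extra pi bond would be the only compensation. The small ring of reacting atoms was expected to add to the cost. The forecaster thought that the amino group on C6 could donate into developing charge, and it expected this to soften the barrier somewhat. Even so, the forecaster judged that a four-centre step of this kind should have a very high barrier.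

On the look of the transition state, the forecaster argued that making an alkyne from an alkene should cost much energy. The forecaster concluded that the saddle point should therefore be late, with both breaking bonds stretched. The forecaster thought that C3-O4 carries the better leaving group, and it expected the amino group to push through C6 in support. The forecaster expected this bond to be the more broken of the two and its length to be the greater. The forecaster pictured the carboxyl carbon as migrating while still gripped by C6, so it expected C1-C6 to be the less stretched of the two.

The energies are electronic energies at B3LYP-D3/TZVP in the gas phase, each side as the set optimised it, each molecule on its own: the energies and the saddle point come from the RGD1 data set, which assigned the saddle point to this reaction with a trained classifier and reports no path followed from it at a DFT level. Ours are the bond orders (Wiberg, IAO basis) and the IAO charges, at B3LYP-D3(BJ)/def2-SVP on the set's geometries.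

The geometry of the four-atom ring comes before the energies. In the optimised saddle point the breaking carbon-carbon bond appears as C1-C6 at 1.80 Å at the transition state. For this distance, the forecast of 1.90 Å for C1-C6 was 0.10 Å too long, which counts as a hit. The breaking carbon-oxygen bond of the same structure appears as C3-O4 at 2.02 Å. The forecast of 2.20 Å for C3-O4 was 0.18 Å too long. The new bond closes the ring with C1-O4 at 1.54 Å.

The bond orders describe the same picture in another measure. The carbon pair of the alkene has a bond order of 2.05 for C6-C3. Of the two breaking bonds, the bond order of C3-O4 at the transition state, 0.31, is smaller than that of C1-C6, 0.51. Each bond's share of its change can be given as well: C3-O4 has made 71% of its change in bond order at the transition state, and C1-C6 has made 46% of its change in bond order. For the new bond, C1-O4 has made 68% of its change in bond order. Over the set, on average the three forming and breaking bonds stand at 62% of their change in bond order. As to where the saddle point stands between the two sides, the blind forecast that the transition state would be late holds: the transition state is late.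

The energies remain. The computed balance between the two sides is a reaction energy that comes to 34.6 kcal/mol. The back reaction faces a 45.1 kcal/mol reverse barrier above the separate products. In the forward direction the calculation finds a barrier of 79.7 kcal/mol above the reactant. Against this value, the blind forecast of 90.0 kcal/mol for the barrier was 10.3 kcal/mol too high.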